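In the step `C=[C:5]1[CH:9]=[C:2](O)O[CH2:3]1>>C=[C:5]=[CH:9][C@@:2]1(O)O[CH2:3]1`, C2 carries a hydroxyl group and the ring oxygen, C9 carries one hydrogen, C5 carries an exocyclic methylene group, and C3 is a methylene carbon bonded to the ring oxygen. A class means here the same pattern of bonds that form, break or change their order, between the same elements; its members are steps of two public data sets, computed anew. The reactant is a five-membered ring built from C2, C9, C5, C3 and one oxygen atom. Two carbon-carbon double bonds are drawn in it, one inside the ring between C2 and C9 and one outside the ring between C5 and its methylene carbon, and a single bond between C5 and C9 joins them. C2 is an alkene carbon with two oxygen atoms on it, and C9 stands between C2 and C5. Four bonds change in this step. C3-C5 breaks and C3-C2 forms: the methylene carbon C3 exchanges C5 for C2 as its carbon partner, and it keeps its bond to the ring oxygen and both of its hydrogens. In the same step C2-C9 drops to a single bond and C5-C9 rises to a double bond. The exocyclic double bond at C5 stays as drawn, as do the hydroxyl group and the bond from C2 to the ring oxygen. At the saddle point the reacting atoms C2, C3, C5 and C9 form a ring of four atoms. The product has a new three-membered ring of C2, C3 and the oxygen atom, and C5 now bears two double bonds, in an allene unit that ends at C9. C2 now bears the hydroxyl group, the ring oxygen, C3 and C9, and it is a stereocentre. The geometries come from B3LYP-D3(BJ)/def2-SVP; the barriers, electronic energies in the gas phase, count from the minimum at the reactant end of the path. At B3LYP/def2-SVP this step's barrier is 89.8 kcal/mol, at B3LYP-D3(BJ)/def2-SVP 90.4 kcal/mol: a move by +0.6 kcal/mol. The class's own record, 808 steps computed alike: a median move of -0.4 kcal/mol, eight of ten from -1.4 kcal/mol to +0.4 kcal/mol: this step lies over the upper end of that span. Between B3LYP/def2-SVP and B3LYP-D3(BJ)/def2-SVP the class's median move is small, -0.4 kcal/mol: on a next step of this class computed alike it is the allowance that counts: 1.0 kcal/mol around the barrier at B3LYP/def2-SVP with the median added, as in eight of ten or more of these steps. This step's own sum, 89.4 kcal/mol, misses its barrier at B3LYP-D3(BJ)/def2-SVP by 1.0 kcal/mol: within the allowance; that allowance is the span's longer side: a step can lie beyond the nearer end of the span and within the allowance; taken as it is, the barrier at B3LYP/def2-SVP misses that at B3LYP-D3(BJ)/def2-SVP by 0.6 kcal/mol; this step is one of the 808 steps counted.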